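What can be read off the drawings before any number is known? In the methoxy member, `CO[CH2:3]/[CH:6]=[CH:2]\[CH:4]=[CH2:7]`, and in the chloro member, `Cl[CH2:3]/[CH:6]=[CH:2]\[CH:4]=[CH2:7]`, the carbon frame is the same, and the one group that varies stands directly on C3. That atom also carries H3. In the step, H3-C3 breaks and H3-C7 forms at the methylene end of the chain. The changed group thus sits on an atom that gives up a bond, and at the other end of the chain from the atom that receives the hydrogen. For the methoxy member the whole step reads `CO[CH2:3]/[CH:6]=[CH:2]\[CH:4]=[CH2:7]>>CO/[CH:3]=[CH:6]/[CH:2]=[CH:4]\[CH3:7]`.

What would one guess from that alone? The forecaster reasoned that C3 takes on trigonal and somewhat electron-poor character as its bond to hydrogen loosens. It reasoned that a lone pair feeding into the orbital growing on that carbon should stabilise the transition state. The forecaster judged the methoxy oxygen to be the stronger donor of this kind, and it thought that the inductive pull of chlorine would work against any help from its own lone pairs. The forecaster expected the methoxy member to have the lower barrier, with a real but undramatic gap.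

Before any energy can be weighed its convention has to be fixed: unless something else is named, an energy here is an electronic energy at ωB97M-V/def2-TZVP on geometries from B3LYP-D3(BJ)/def2-SVP in the gas phase, and a barrier is counted from the reactant at its lowest located minimum. On the question of which member, the blind forecast that the methoxy member would have the lower barrier holds: the barrier in electronic energy above the reactant at its lowest located minimum at ωB97M-V/def2-TZVP//B3LYP-D3(BJ)/def2-SVP in the gas phase for the chloro member, 36.9 kcal/mol, is higher than that for the methoxy member, 35.6 kcal/mol. How wide is the separation? In the calculation, the barrier in electronic energy above the reactant at its lowest located minimum at ωB97M-V/def2-TZVP//B3LYP-D3(BJ)/def2-SVP in the gas phase of the chloro member lies 1.3 kcal/mol above that of the methoxy member. The blind forecast of 2.0 kcal/mol for the gap by which the methoxy member would lie below the other, both barriers taken in electronic energy above the reactant at its lowest located minimum at ωB97M-V/def2-TZVP//B3LYP-D3(BJ)/def2-SVP in the gas phase, came out 0.7 kcal/mol too large, which counts as a hit.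

What does each saddle point look like? The group stands on C3. The bond to ask about next is H3-C3, then its partner H3-C7. For the lengths, H3-C3 at the transition state of the methoxy member, 1.41 Å, is shorter than H3-C7, 1.46 Å. In the other optimised structure, H3-C7 at the transition state of the chloro member, 1.43 Å, and H3-C3, 1.42 Å, are about the same.

Lengths alone do not say how far a bond has changed, and for that a definition is needed: by bond order is meant the Wiberg bond order in the IAO basis, at B3LYP-D3(BJ)/def2-SVP. On that count, H3-C3 and H3-C7 are about equally far along at the transition state of the methoxy member, and at the transition state of the chloro member, H3-C3 and H3-C7 are about equally far along. Set side by side, the two members are about the same in the H3-C3 distance, the share of its change in bond order that H3-C7 has made and the share of its change in bond order that H3-C3 has made, all at the transition state. As for the place on the path, the transition state is central in both members.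

Where does the step end? C3 finishes as a carbon of the new diene, still bearing its group, and the reaction energy in electronic energy between the separate, relaxed molecules of the two sides at ωB97M-V/def2-TZVP//B3LYP-D3(BJ)/def2-SVP in the gas phase for the chloro member, -2.3 kcal/mol, is higher than that for the methoxy member, -7.8 kcal/mol.

What remains to be asked is how the pair looks with the energies of the geometry's own method: the barrier in electronic energy above the reactant at its lowest located minimum at B3LYP-D3(BJ)/def2-SVP in the gas phase for the methoxy member, 31.2 kcal/mol, is lower than that for the chloro member, 33.1 kcal/mol.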